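`C[C:5]#[N+:8][CH2-:3].C[C:6]#[C:7]c1ccccc1>>C[C:5]1=[N:8][CH2:3][C:6](C)=[C:7]1c1ccccc1`

`C[C:5]#[N+:8][CH2-:3].COC[C:7]#[C:6]C>>COC[C:7]1=[C:6](C)[CH2:3][N:8]=[C:5]1C`

The two reactions shown share their class: either one, taken from left to right as drawn, is a 1,3-dipolar cycloaddition of a nitrile ylide to an alkyne.

The phenyl member and the methoxymethyl member have the same nitrile ylide on the left-hand side: a methyl group on C5, C5 triple-bonded to N8, and N8 joined to the methylene carbon C3. N8 carries the plus charge and C3 the minus charge. The other molecule on the left-hand side is an alkyne in both members, with a methyl group on C6 and the group that differs on C7. On the right-hand side of each reaction stands one molecule, a five-membered ring of C5, N8, C3, C6 and C7, with no formal charges. The ring has two new bonds, C5-C7 and C3-C6. No bond is gone outright. The alkyne bond C7-C6 drops to a double bond, and the carbon-nitrogen triple bond of the ylide stands as a double bond in the ring. The one changed group is on C7, itself an atom whose bonds change. In the phenyl member, a carbon of the phenyl ring is bonded straight to C7, on the alkyne on the left and on the five-membered ring on the right. In the methoxymethyl member, a methylene carbon takes that place on both sides, with the ether oxygen one atom further off and a methyl group at the end.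

Which member has the lower, that is the more negative, reaction energy is said only for differences above 1.0 kcal/mol; one definition serves both members: right-hand side less left-hand side, taken between the separate, relaxed molecules of the two sides; the same structures, optimised at B3LYP-D3(BJ)/def2-SVP, are used for both kinds of energy, and the harmonic frequencies come from that level; neither the level nor the medium changes: each number is a reaction energy at B3LYP-D3(BJ)/def2-SVP in the gas phase; each free energy is that of ideal gases at 1 atm and 298.15 K; a product that is one molecule has less free motion than the two reactants had, and only the free energy counts that loss of entropy. Taken in electronic energy, the reaction energy is -89.8 kcal/mol in the phenyl member's case and -93.5 kcal/mol in the methoxymethyl member's; the difference comes to 3.7 kcal/mol, and the lower value belongs to the methoxymethyl member. For the reaction energy in free energy the calculation returns -69.9 kcal/mol for the phenyl member and -73.3 kcal/mol for the methoxymethyl member; the two differ by 3.4 kcal/mol, with the methoxymethyl member the lower. On paper, the methoxymethyl member's reaction forwards and the phenyl member's backwards add up to an exchange, whose energy is the methoxymethyl member's reaction energy less the phenyl member's. As the kind of energy changes, the phenyl member's reaction energy shifts by +19.9 kcal/mol, the methoxymethyl member's by +20.2 kcal/mol; the difference was -3.7 kcal/mol and becomes -3.4 kcal/mol: a change of 0.3 kcal/mol. For 330 counted pairs from 305 reactions of the class, the median sizes are 19.2 kcal/mol for the shift of a reaction energy and 0.4 kcal/mol for the change of a difference; in eight pairs out of ten the change stays at 0.8 kcal/mol or less; a lower member is named in electronic energy in 193 pairs; in free energy that member stays lower in 169, gives way in none, and the call is too close in 24; this pair is one of the pairs counted for the class. On a further pair from this class, take the difference as it stands in electronic energy and use that value in free energy: eight pairs out of ten stay within 0.8 kcal/mol; of the 193 ranked pairs the ranking survives in 169; one reaction energy alone shifts by 19.2 kcal/mol in the median, at least double the 0.4 kcal/mol of a difference; whether the harmonic treatment is right in itself, these counts do not say. Carried over unchanged, this pair's difference would be off by 0.3 kcal/mol, within the 0.8 kcal/mol allowed; the methoxymethyl member stays the lower member, in electronic energy and in free energy.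

How often such an estimate holds was counted on some computed cases of the class; for further cases it may hold less often.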